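`N#CC[N:4]=[N+:9]=[N-:6].C[C:1]#[C:3]c1ccoc1`

Notes to self: four azides, one alkyne, one ring closure. Start with what stands around the reacting atoms. The alkyne stays the same in all four members, `C[C:1]#[C:3]c1ccoc1`: C1 carries a methyl group and C3 carries the furan ring. On the azide the chain of nitrogens runs N4, N9, N6. N6 is the terminal nitrogen and bears nothing else, while N4 carries the group that varies. Drawn out with its labels, the cyanomethyl case is `N#CC[N:4]=[N+:9]=[N-:6].C[C:1]#[C:3]c1ccoc1>>C[c:1]1[n:6][n:9][n:4](CC#N)[c:3]1-c1ccoc1`.

All four members share the same drawn bond changes. N4-C3 forms and N6-C1 forms. C3-C1, a triple bond as drawn, ends up as a bond of the new ring. Every product holds a ring of five atoms, N4, N9, N6, C1 and C3, with the varied group on N4 and the furan ring on the neighbouring C3. The methyl group stays on C1, the neighbour of N6.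

What differs sits directly on N4, and the alkyne end of the molecule plays no part in the variation. The four azides are cyanomethyl `N#CC[N:4]=[N+:9]=[N-:6]`, trimethylsilyl `C[Si](C)(C)[N:4]=[N+:9]=[N-:6]`, methylsulfonyl `CS(=O)(=O)[N:4]=[N+:9]=[N-:6]` and 4-fluorophenyl `[N-:6]=[N+:9]=[N:4]c1ccc(F)cc1`. In cyanomethyl and 4-fluorophenyl the atom bonded to N4 is carbon. In the first it is a methylene carbon bearing the cyano group, and in the second it is a benzene ring carbon, with fluorine on the ring position opposite. In trimethylsilyl that atom is silicon, with three methyl groups on it. In methylsulfonyl it is sulfur, with two oxygens and one methyl group. As drawn, then, there are two carbon-bound members, one silicon-bound member and one sulfur-bound member.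

Questions to work through: how high is the barrier in each member? Does the atom on N4 sort the barriers in any way? Which other quantity goes along with the barrier, taking one quantity at a time? What are the two new distances at the transition state?

What follows is electronic energy at ωB97M-V/def2-TZVP on geometries from B3LYP-D3(BJ)/def2-SVP in the gas phase, with each barrier counted from the separated molecules, wherever nothing else is named. The calculation places the four members, in rising order of the barrier in electronic energy above the separated molecules at ωB97M-V/def2-TZVP//B3LYP-D3(BJ)/def2-SVP in the gas phase: the cyanomethyl member, 18.7 kcal/mol; the 4-fluorophenyl member, 19.8 kcal/mol; the methylsulfonyl member, 20.9 kcal/mol; the trimethylsilyl member, 23.1 kcal/mol. Between them lies a range of 4.4 kcal/mol between the lowest and the highest value of the barrier in electronic energy above the separated molecules at ωB97M-V/def2-TZVP//B3LYP-D3(BJ)/def2-SVP in the gas phase in the series.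

Now the reaction energy, for the full step from azide and alkyne to the ring. Going across to each product, the members line up, in rising order of the reaction energy in electronic energy between the separate, relaxed molecules of the two sides at ωB97M-V/def2-TZVP//B3LYP-D3(BJ)/def2-SVP in the gas phase: the cyanomethyl member, -73.0 kcal/mol; the 4-fluorophenyl member, -70.6 kcal/mol; the trimethylsilyl member, -64.9 kcal/mol; the methylsulfonyl member, -63.3 kcal/mol. Does the reaction energy go along with the barrier here?

Among the four members, in five of the six pairs that differ in both, the lower barrier in electronic energy above the separated molecules at ωB97M-V/def2-TZVP//B3LYP-D3(BJ)/def2-SVP in the gas phase goes with the lower reaction energy between the separate, relaxed molecules of the two sides, in the other one with the higher.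

On to the distance N6-C1 at the transition state. The optimised structures place the members, in rising order of the length of N6-C1 at the transition state: the methylsulfonyl member, 2.03 Å; the 4-fluorophenyl member, 2.08 Å, and the trimethylsilyl member, 2.08 Å, about the same; the cyanomethyl member, 2.15 Å. Does this distance go along with the barrier?

Among the four members, in four of the five pairs that differ in both, the lower barrier in electronic energy above the separated molecules at ωB97M-V/def2-TZVP//B3LYP-D3(BJ)/def2-SVP in the gas phase goes with the longer N6-C1 distance at the transition state, in the other one with the shorter; in one further pair the barrier differs though that distance does not.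

Now the other new bond. For this one the optimised structures place the members, in rising order of the length of N4-C3 at the transition state: the trimethylsilyl member, 2.22 Å, and the cyanomethyl member, 2.24 Å, about the same; the 4-fluorophenyl member, 2.32 Å, and the methylsulfonyl member, 2.34 Å, about the same. Does the N4-C3 distance go along with the barrier?

Among the four members, in two of the four pairs that differ in both, the lower barrier in electronic energy above the separated molecules at ωB97M-V/def2-TZVP//B3LYP-D3(BJ)/def2-SVP in the gas phase goes with the shorter N4-C3 distance at the transition state, in the other two with the longer: the two do not go one way together; in two further pairs the barrier differs though that distance does not.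

Inside each member the two distances can also be set against each other. N4-C3 at the transition state of the cyanomethyl member, 2.24 Å, is longer than N6-C1, 2.15 Å, and N4-C3 at the transition state of the trimethylsilyl member, 2.22 Å, is longer than N6-C1, 2.08 Å. N6-C1 at the transition state of the methylsulfonyl member, 2.03 Å, is shorter than N4-C3, 2.34 Å, and N4-C3 at the transition state of the 4-fluorophenyl member, 2.32 Å, is longer than N6-C1, 2.08 Å.

Distances are one thing, bond orders another. Bond orders are Wiberg bond orders in the IAO basis, at B3LYP-D3(BJ)/def2-SVP. With that in hand: where on the path does the transition state sit, and how far has each new bond come in each member? The transition state is early in all four members.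

Take the carbon-bound pair to begin with. N4-C3 has made 20% of its change in bond order at the transition state of the cyanomethyl member, and N6-C1 has made 23% of its change in bond order. At the transition state of the cyanomethyl member, N6-C1 and N4-C3 are about equally far along. N4-C3 has made 18% of its change in bond order at the transition state of the 4-fluorophenyl member, and N6-C1 has made 26% of its change in bond order.

Now silicon on N4. N4-C3 has made 22% of its change in bond order at the transition state of the trimethylsilyl member, and N6-C1 has made 26% of its change in bond order. At the transition state of the trimethylsilyl member, N6-C1 and N4-C3 are about equally far along.

Then sulfur on N4. N4-C3 has made 17% of its change in bond order at the transition state of the methylsulfonyl member, and N6-C1 has made 28% of its change in bond order.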